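`FC(F)[C:4]#[N+:7][S-:3].CS[CH:5]=[CH2:1]>>CS[C@@H:5]1[C:4](C(F)F)=[N:7][S:3][CH2:1]1`

`Fc1ccccc1[C:4]#[N+:7][S-:3].CS[CH:5]=[CH2:1]>>CS[C@@H:5]1[C:4](c2ccccc2F)=[N:7][S:3][CH2:1]1`

As drawn, from left to right, either reaction is a 1,3-dipolar cycloaddition of a nitrile sulfide to an alkene.

A single group separates the two structures: the substituent on C4 of the nitrile sulfide, which is difluoromethyl in the difluoromethyl member and 2-fluorophenyl in the 2-fluorophenyl member. In the difluoromethyl member that substituent is one carbon bearing two fluorine atoms and a hydrogen; in the 2-fluorophenyl member it is a benzene ring attached to C4 through one ring carbon, with fluorine on the neighbouring ring carbon. The rest of the nitrile sulfide is common to both: C4 is triply bonded to N7, which bears a formal positive charge, and N7 is singly bonded to S3, which bears a formal negative charge. The alkene partner is also common to both, with a methylthio group on C5 and a terminal methylene at C1, the two carbons joined by a double bond. In both members C4-C5 forms and S3-C1 forms. C5-C1 drops to a single bond, and C4-N7 is triple in the reactant and double in the product; no bond breaks as drawn. The changed group sits directly on C4, an atom that gains a bond. Each product is a five-membered ring of one sulfur, one nitrogen and three carbons. There the changed group stays on C4, now doubly bonded to N7, and the methylthio group stays on C5, a stereocentre as drawn.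

The two barriers have one kind of zero: the separated molecules; the level B3LYP-D3(BJ)/def2-SVP and the gas phase hold for every barrier here; which barrier is the lower is said only for gaps over 1.0 kcal/mol; the geometries come from B3LYP-D3(BJ)/def2-SVP for both kinds of energy, the harmonic frequencies from the same level; the free energies are for 298.15 K, each molecule taken as an ideal gas at 1 atm; the free energy, unlike the electronic energy, counts that two separate molecules give up free motion to reach one saddle point.

In electronic energy the calculation gives 2.1 kcal/mol for the difluoromethyl member and 6.1 kcal/mol for the 2-fluorophenyl member; the difluoromethyl member's is the lower by 4.0 kcal/mol.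

In free energy the barrier is 15.9 kcal/mol for the difluoromethyl member and 20.0 kcal/mol for the 2-fluorophenyl member: the difluoromethyl member has the lower one, by 4.1 kcal/mol.

The change from electronic energy to free energy moves the difluoromethyl member's barrier by +13.8 kcal/mol and the 2-fluorophenyl member's by +13.9 kcal/mol; the gap, the 2-fluorophenyl member's barrier less the difluoromethyl member's, goes from +4.0 kcal/mol to +4.1 kcal/mol: a move of 0.1 kcal/mol.

Across 522 counted pairs of 364 reactions in this class, the same change of the kind of energy moves a barrier by 13.0 kcal/mol in the median and a pair's gap by 0.5 kcal/mol, sizes without sign; eight of ten gaps move by 1.0 kcal/mol or less; among the 284 pairs with a called gap in electronic energy the order is the same in free energy for 229, the other way round for 1 and too close to call for 54; the count holds this pair too.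

Turning to a further pair of the class, carry the gap over from electronic energy to free energy unchanged and allow 1.0 kcal/mol, which covers eight cases of ten; a single barrier is another matter: its median move, 13.0 kcal/mol, is at least twice the gap's, 0.5 kcal/mol; the 1.0 kcal/mol comes from the spread of the gaps' moves and holds nothing of the error of the harmonic treatment.

For this pair the gap's move is 0.1 kcal/mol: within the 1.0 kcal/mol of eight in ten; the order of the two holds, with the difluoromethyl member the lower in electronic energy as in free energy.

How often such an estimate holds was counted on some computed cases of the class; for further cases it may hold less often.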